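What could the forecaster see? The two structures, the bonds that change, and the question. It saw no number of the calculation. I start from the same place.

Partner A is `[H]/[N:4]=[NH+:8]/[CH-:6]C`, which bears N4, C6 and N8, and partner B is `N[CH2:2]O`, which bears H2 and C2. I read the labelled reaction, `[H]/[N:4]=[NH+:8]/[CH-:6]C.N[CH2:2]O>>C[CH:6]([NH:8][NH2:4])[CH:2](N)O`. C2-C6 forms. N4-H2 forms. C2-H2 breaks. The reacting atoms are H2, C2, C6, N8 and N4, so they close a ring of five atoms. C6 is drawn with a negative formal charge and N8 with a positive one. C2 carries an amino group and a hydroxyl group.

Now the forecast. The forecaster reasoned that the two ends of partner A would add across a saturated carbon-hydrogen bond. It reasoned that breaking such a bond should be demanding, since the donor would offer no pi system to help. The forecaster thought that the amino and hydroxyl groups on C2 would weaken that bond, and that they would steady positive character growing at C2. The forecaster argued that the quenching of the formal charges should give a strong driving force. Weighing these, it expected a barrier that could still be crossed. The forecaster pictured a carbon-carbon contact that would still be long at the saddle point. It expected the hydrogen to sit about midway between its two partners. The forecaster concluded that the saddle point should stand in the middle of the path.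

Now the calculation. I take geometry before energy. The saddle point shows C2-C6 at 2.42 Å and N4-H2 at 1.24 Å and C2-H2 at 1.47 Å at the transition state. I want bond orders next, and I fix the terms: by bond order is meant the Wiberg bond order in the IAO basis, by charge the IAO charge, at B3LYP-D3(BJ)/def2-SVP. The calculation gives a bond order of 0.31 for C2-C6 at the transition state, a bond order of 0.55 for N4-H2 and a bond order of 0.39 for C2-H2. As for progress, on average the three forming and breaking bonds stand at 50% of their change in bond order. What moves in the imaginary mode? The calculation gives a single imaginary frequency of 1296i cm-1. In that mode, of the stretching of the three forming and breaking bonds in the imaginary mode, C2-H2 makes up 56%.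

Now I need energies, and I set the convention: the level is ωB97M-V/def2-TZVP//B3LYP-D3(BJ)/def2-SVP in the gas phase and the energies are given in electronic energy, unless something else is named; a barrier is counted from the complex of the two partners. The climb comes out as a barrier of 46.2 kcal/mol in electronic energy above the complex of the two partners at ωB97M-V/def2-TZVP//B3LYP-D3(BJ)/def2-SVP in the gas phase. Beyond the saddle point the calculation gives a reaction energy of -32.2 kcal/mol in electronic energy between the minima at the two ends of the path at ωB97M-V/def2-TZVP//B3LYP-D3(BJ)/def2-SVP in the gas phase.

I go guess by guess. On the height: the blind forecast of 31.0 kcal/mol for the barrier in electronic energy above the complex of the two partners at ωB97M-V/def2-TZVP//B3LYP-D3(BJ)/def2-SVP in the gas phase came out 15.2 kcal/mol too low. On the carbon-carbon distance: the blind forecast of 2.25 Å for C2-C6 at the transition state came out 0.17 Å too short. On the hydrogen's new bond: the forecast of 1.35 Å for N4-H2 came out 0.11 Å too long, which counts as a hit. On where the saddle point stands: the blind forecast that the transition state would be central holds: the saddle point is central.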